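`C/[N:4]=[C:7](\C)N[NH:9][C:2]#N`

Four atoms, N4, C7, N9 and C2, make up the ring of reacting atoms at the saddle point of this step, `C/[N:4]=[C:7](\C)N[NH:9][C:2]#N>>C[N:4]([C:2]#N)[C:7]1(C)N[NH:9]1`. The class of this step gathers steps that start from one molecule, drawn from a public data set and recomputed at one level, in each of which, as here, two carbon-nitrogen bonds form, a carbon-nitrogen bond breaks and a carbon-nitrogen double bond becomes a single bond. The sorting looks at the changing bonds and at which of them share an atom, at nothing beyond in the molecule; the members hold up to 10 non-hydrogen atoms. The reactant is an open chain with no ring in it. At one end stands N4, which carries a methyl group and is double-bonded to C7. C7 carries a second methyl group and a single bond to an unlabelled nitrogen that has one hydrogen. This nitrogen is bonded in turn to N9, which has one hydrogen of its own. N9 also carries the cyano group, attached through its carbon, C2, and this cyano group forms the other end of the chain. Between C7 and N9 the chain has just that one unlabelled nitrogen. In the step, N9-C7 forms and closes a three-membered ring of C7, N9 and the unlabelled nitrogen. N9-C2 breaks and N4-C2 forms, while C7-N4 drops to a single bond. The new ring has two neighbouring nitrogens, each with one hydrogen, and C7 as its carbon, which bears the methyl group and N4. N4 now bears a methyl group and the cyano group and has no hydrogen. The two barriers are taken from the minimum at the reactant end of the path; one level serves throughout, B3LYP-D3(BJ)/def2-SVP in the gas phase, for geometries and harmonic frequencies too; in this class one molecule passes through the saddle point. Zero-point energy is what a molecule's vibrations keep at absolute zero; a barrier takes in its change from starting point to saddle point. A correction of -1.2 kcal/mol leads from this step's barrier of 71.5 kcal/mol in electronic energy to 70.3 kcal/mol with zero-point energy. -1.9 kcal/mol is the median correction over 97 of the class's steps, and -3.4 kcal/mol to -1.0 kcal/mol holds four in five of them; the step told here lies inside that range. Taking 1.9 kcal/mol off the electronic barrier of each of these steps gave the one with zero-point energy to within 1.5 kcal/mol in at least four cases in five: the margin to keep. Tried on this step: 71.5 kcal/mol with 1.9 kcal/mol taken off comes to 69.6 kcal/mol; the calculation gives 70.3 kcal/mol: 0.7 kcal/mol off, inside the margin.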